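Before any energy, what do the structures themselves settle? The step as drawn is `C[C:7]#[CH:6].CO[B:4](OC)[Cl:2]>>CO[B:4](OC)/[CH:6]=[C:7](/C)[Cl:2]`. In the alkyne, C6 carries a hydrogen and C7 a methyl group, while B4 carries two methoxy groups beside the chlorine Cl2.

As drawn, from left to right, this step is a haloboration of an alkyne, boron and the halogen adding to one side over four centres.

Two bonds form, C6-B4 and C7-Cl2, and one breaks, B4-Cl2. C6-C7, drawn triple in the alkyne, is drawn double in the product, with boron on C6 and chlorine on C7.

None of that tells us what the step costs. The structures of the saddle point and of the minima on both sides were optimised at B3LYP-D3(BJ)/def2-SVP, and every other level is a single point on those structures. Two things remain to be known: how high is the barrier, and how much does its number depend on the level that supplies the energy?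

What follows is electronic energy at B3LYP-D3(BJ)/def2-SVP in the gas phase, with each barrier counted from the separated molecules, wherever nothing else is named. For the saddle point, the calculation finds a barrier that comes to 24.0 kcal/mol in electronic energy above the separated molecules at B3LYP-D3(BJ)/def2-SVP in the gas phase. The step from end to end comes with a reaction energy of -18.1 kcal/mol in electronic energy between the separate, relaxed molecules of the two sides at B3LYP-D3(BJ)/def2-SVP in the gas phase.

A barrier is always a barrier at some level, so what do the others return for this saddle point? Take B3LYP/def2-SVP to begin with. Its single point yields a barrier that comes to 30.6 kcal/mol in electronic energy above the separated molecules at B3LYP/def2-SVP//B3LYP-D3(BJ)/def2-SVP in the gas phase. Beside that barrier stands a reaction energy of -12.6 kcal/mol in electronic energy between the separate, relaxed molecules of the two sides at B3LYP/def2-SVP//B3LYP-D3(BJ)/def2-SVP in the gas phase. How far does this lie from the reference? With B3LYP-D3(BJ)/def2-SVP as the reference, B3LYP/def2-SVP//B3LYP-D3(BJ)/def2-SVP gives a barrier, counted from the separated molecules, that is 6.6 kcal/mol higher, in electronic energy in the gas phase.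

What of B3LYP/6-31G(d), with its other basis set? The answer is a barrier that comes to 30.2 kcal/mol in electronic energy above the separated molecules at B3LYP/6-31G(d)//B3LYP-D3(BJ)/def2-SVP in the gas phase. For the two ends of the step, there is a reaction energy of -13.9 kcal/mol in electronic energy between the separate, relaxed molecules of the two sides at B3LYP/6-31G(d)//B3LYP-D3(BJ)/def2-SVP in the gas phase. The distance from the reference needs stating too: with B3LYP-D3(BJ)/def2-SVP as the reference, B3LYP/6-31G(d)//B3LYP-D3(BJ)/def2-SVP gives a barrier, counted from the separated molecules, that is 6.2 kcal/mol higher, in electronic energy in the gas phase.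

Two further levels remain to be checked, and PBE0-D3(BJ)/def2-SVP comes next. This one returns a barrier that comes to 21.8 kcal/mol in electronic energy above the separated molecules at PBE0-D3(BJ)/def2-SVP//B3LYP-D3(BJ)/def2-SVP in the gas phase. Its figure for the whole step is a reaction energy of -21.2 kcal/mol in electronic energy between the separate, relaxed molecules of the two sides at PBE0-D3(BJ)/def2-SVP//B3LYP-D3(BJ)/def2-SVP in the gas phase. Again the reference is needed: with B3LYP-D3(BJ)/def2-SVP as the reference, PBE0-D3(BJ)/def2-SVP//B3LYP-D3(BJ)/def2-SVP gives a barrier, counted from the separated molecules, that is 2.2 kcal/mol lower, in electronic energy in the gas phase.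

That leaves M06-2X/def2-TZVP. On the same saddle point it returns a barrier that comes to 31.4 kcal/mol in electronic energy above the separated molecules at M06-2X/def2-TZVP//B3LYP-D3(BJ)/def2-SVP in the gas phase. For the whole step it has a reaction energy of -13.4 kcal/mol in electronic energy between the separate, relaxed molecules of the two sides at M06-2X/def2-TZVP//B3LYP-D3(BJ)/def2-SVP in the gas phase. One last question is the distance from the reference: with B3LYP-D3(BJ)/def2-SVP as the reference, M06-2X/def2-TZVP//B3LYP-D3(BJ)/def2-SVP gives a barrier, counted from the separated molecules, that is 7.4 kcal/mol higher, in electronic energy in the gas phase.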